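`COC(=O)[N-:5][N+:6](C)=[CH2:8].Cl[C:7]#[CH:3]`

C8-C7 and N5-C3 are the bonds to be made in `COC(=O)[N-:5][N+:6](C)=[CH2:8].Cl[C:7]#[CH:3]>>COC(=O)[N:5]1[N:6](C)[CH2:8][C:7](Cl)=[CH:3]1`. The step drawn here, read from left to right, is a 1,3-dipolar cycloaddition of an azomethine imine to an alkyne.

Which atoms carry these bonds? In the azomethine imine `[CH2:8]=[N+:6](C)[N-:5]C(=O)OC`, N5 bears the formal negative charge and a methoxycarbonyl group. N6 bears the formal positive charge and a methyl group, and it is double-bonded to the methylene end C8. In the alkyne `[CH:3]#[C:7]Cl`, C7 bears the chlorine and C3 a hydrogen.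

What has to be broken? No atom leaves either molecule, and each of the two bonds that change stays a bond. C8-N6 drops to a single bond, and the triple bond C7-C3 becomes a double bond.

What is new in the product `COC(=O)[N:5]1[CH:3]=[C:7](Cl)[CH2:8][N:6]1C`? A five-membered ring of N5, N6, C8, C7 and C3 has closed, and it carries no formal charges. C8 is now a ring methylene bound to C7, C7 bears chlorine on its double bond to C3, and C3 bears its hydrogen and N5.

Geometries from B3LYP-D3(BJ)/def2-SVP; on them electronic energies in the gas phase, barriers from the separated molecules.

At M06-2X/def2-TZVP this step's barrier is 10.4 kcal/mol, at ωB97M-V/def2-TZVP 9.1 kcal/mol: a move by -1.3 kcal/mol. That move has a median of -0.8 kcal/mol in its class (54 steps computed alike) and runs from -1.3 kcal/mol to -0.4 kcal/mol in eight of ten: this step lies at the lower edge of that span. With the median of the class added, the barrier at M06-2X/def2-TZVP met the one at ωB97M-V/def2-TZVP within 0.5 kcal/mol in eight of ten or more of the counted steps; the same sum and allowance serve for a next step computed alike. If nothing is added, this step's barrier at M06-2X/def2-TZVP is 1.3 kcal/mol off the one at ωB97M-V/def2-TZVP; once the median is added the distance is 0.5 kcal/mol (the sum: 9.6 kcal/mol): within the allowance. This step is itself among the 54 steps counted.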